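Start with the ring of atoms in which the bonds change, and read it off the reaction as drawn: `Br[C:7]([CH:5]=[CH2:4])=[CH2:9].N#Cc1ccc(C[CH:8]=[O:3])cc1>>N#Cc1ccc(C[C@H:8]2[CH2:4][CH:5]=[C:7](Br)[CH2:9][O:3]2)cc1`. At the saddle point the reacting atoms C4, C5, C7, C9, O3 and C8 form a ring of six atoms, and the shape of the transition state is exo. The step drawn here, read from left to right, is a hetero-Diels-Alder reaction of a diene with a heterodienophile.

What do you see on the left? The diene `[CH2:4]=[CH:5][C:7](=[CH2:9])Br` has C4 and C9 as its two ends, and bromine sits on C7. The heterodienophile `N#Cc1ccc(C[CH:8]=[O:3])cc1` has its carbon-oxygen double bond between C8 and O3, and a methylene group joins C8 to a benzene ring with a cyano group.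

Which bonds change? C4-C8 forms, and C9-O3 forms. C5-C7 rises to a double bond. C4-C5 drops to a single bond, C7-C9 drops to a single bond and C8-O3 drops to a single bond. The bromine stays on C7, and the cyano group stays where it is.

Where do the energies come from? The saddle point and the minima on both sides were optimised at B3LYP-D3(BJ)/def2-SVP, and every other level here is a single point on those structures. So how high is the barrier of this step? And how far does the number differ when you keep those structures and change the level? One convention comes in here: unless something else is named, barriers are counted from the separated molecules and given in electronic energy, in the gas phase, at B3LYP-D3(BJ)/def2-SVP.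

Take the shifts before the barriers themselves. Two of the other levels differ from the geometry's own in the basis set alone. For the one, in electronic energy in the gas phase, the change from B3LYP-D3(BJ)/def2-SVP to B3LYP-D3(BJ)/6-31G(d)//B3LYP-D3(BJ)/def2-SVP lowers the barrier, counted from the separated molecules, by 1.7 kcal/mol. For the other, in electronic energy in the gas phase, the change from B3LYP-D3(BJ)/def2-SVP to B3LYP-D3(BJ)/def2-TZVP//B3LYP-D3(BJ)/def2-SVP raises the barrier, counted from the separated molecules, by 3.9 kcal/mol. Another level differs from the geometry's own in its functional alone. There, in electronic energy in the gas phase, the change from B3LYP-D3(BJ)/def2-SVP to PBE0-D3(BJ)/def2-SVP//B3LYP-D3(BJ)/def2-SVP lowers the barrier, counted from the separated molecules, by 1.7 kcal/mol. The remaining level differs in both functional and basis set. There, in electronic energy in the gas phase, the change from B3LYP-D3(BJ)/def2-SVP to ωB97M-V/def2-TZVP//B3LYP-D3(BJ)/def2-SVP raises the barrier, counted from the separated molecules, by 6.1 kcal/mol.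

Now the barriers themselves, in the same order, starting from the geometry's own level. The step has a barrier that comes to 19.4 kcal/mol in electronic energy above the separated molecules at B3LYP-D3(BJ)/def2-SVP in the gas phase. Next stands a barrier that comes to 17.7 kcal/mol in electronic energy above the separated molecules at B3LYP-D3(BJ)/6-31G(d)//B3LYP-D3(BJ)/def2-SVP in the gas phase. Then comes a barrier that comes to 23.3 kcal/mol in electronic energy above the separated molecules at B3LYP-D3(BJ)/def2-TZVP//B3LYP-D3(BJ)/def2-SVP in the gas phase. In the calculation the step also shows a barrier that comes to 17.7 kcal/mol in electronic energy above the separated molecules at PBE0-D3(BJ)/def2-SVP//B3LYP-D3(BJ)/def2-SVP in the gas phase. The series closes with a barrier that comes to 25.5 kcal/mol in electronic energy above the separated molecules at ωB97M-V/def2-TZVP//B3LYP-D3(BJ)/def2-SVP in the gas phase.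

What about the far end of the step? How does the energy of the product `N#Cc1ccc(C[C@H]2CC=C(Br)CO2)cc1` stand against that of the two reactants at each level? Keep the same order once more. The step has a -30.0 kcal/mol reaction energy in electronic energy between the separate, relaxed molecules of the two sides at B3LYP-D3(BJ)/def2-SVP in the gas phase. Next stands a -30.4 kcal/mol reaction energy in electronic energy between the separate, relaxed molecules of the two sides at B3LYP-D3(BJ)/6-31G(d)//B3LYP-D3(BJ)/def2-SVP in the gas phase. Then comes a -23.0 kcal/mol reaction energy in electronic energy between the separate, relaxed molecules of the two sides at B3LYP-D3(BJ)/def2-TZVP//B3LYP-D3(BJ)/def2-SVP in the gas phase. The calculation also yields a -38.5 kcal/mol reaction energy in electronic energy between the separate, relaxed molecules of the two sides at PBE0-D3(BJ)/def2-SVP//B3LYP-D3(BJ)/def2-SVP in the gas phase. This series closes with a -30.1 kcal/mol reaction energy in electronic energy between the separate, relaxed molecules of the two sides at ωB97M-V/def2-TZVP//B3LYP-D3(BJ)/def2-SVP in the gas phase.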